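The ring of atoms in which the bonds change, five reacting atoms at the saddle point, belongs to this reaction: `Cl[C:9]#[N+:6][O-:3].COc1ccc(C[C:1]#[CH:8])cc1>>COc1ccc(C[c:1]2[o:3][n:6][c:9](Cl)[cH:8]2)cc1`. The step drawn here, read from left to right, is a 1,3-dipolar cycloaddition of a nitrile oxide to an alkyne.

One molecule is a nitrile oxide with a chlorine atom on its carbon. Its chain of three reacting atoms runs C9, N6, O3: C9 carries the chlorine and is joined to N6 by a triple bond, N6 carries a formal positive charge, and O3, singly bonded to N6, carries a formal negative charge. The two formal charges cancel, and the molecule is neutral overall. The other molecule is a terminal alkyne. Its triple bond, C8-C1, has a hydrogen on C8 and a methylene group on C1. That methylene group links the alkyne to a benzene ring, and the ring bears a methoxy group para to the methylene group. The methylene group, the benzene ring and the methoxy group carry no labels in the drawn reaction, and their bonds stand unchanged on both sides of the arrow. Nothing leaves: every atom of the two molecules stands in the product.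

Two bonds form between the molecules. C9-C8 forms between the chlorine-bearing carbon and the hydrogen-bearing carbon of the alkyne. O3-C1 forms between the oxygen and the alkyne carbon that carries the methylene group. C9-N6 and C8-C1 are drawn as triple bonds on the left of the arrow and as ring bonds on the right. The product is an isoxazole: new in it is the ring closed by C9-C8 and O3-C1, in which C9 bears the chlorine, C8 the hydrogen and C1 the methylene group, and the formal charges on N6 and O3 are gone.

In this class two molecules meet at the saddle point; level, geometries and harmonic frequencies: B3LYP-D3(BJ)/def2-SVP; ideal gases, 298.15 K, 1 atm each; barriers count from the separated molecules. Added here are the changes in zero-point energy and thermal enthalpy and the entropy term, which is minus the temperature times the change in entropy. The barrier goes from 5.3 kcal/mol in electronic energy to 17.6 kcal/mol in free energy: by +12.3 kcal/mol. Two molecules become one unit at the saddle point, so free motion turns into vibration: the entropy term alone comes to +12.4 kcal/mol. 118 reactions counted for the class: a median correction of +13.4 kcal/mol, four in five between +11.8 kcal/mol and +15.2 kcal/mol; here it lies inside that range. What to try on a further reaction of the class: add 13.4 kcal/mol, allow a margin of 1.8 kcal/mol; at least four cases in five stayed inside that. 5.3 kcal/mol plus 13.4 kcal/mol makes 18.7 kcal/mol; computed: 17.6 kcal/mol; the gap, 1.1 kcal/mol, lies inside the margin.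

How often such an estimate holds was counted on some computed cases of the class; for further cases it may hold less often.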